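Which way round does the ring close when these two molecules meet, and how high is the barrier each way?

Both paths start from the same two molecules, `CN(C)C(=O)[CH:4]=[N+:6]=[N-:7]` and `FC(F)C[C:8]#[CH:2]`. C4 bears a dimethylamide group and one hydrogen and is joined to N6, and N7 stands at the end of that chain. The triple bond runs between C2, which bears a hydrogen, and C8, which bears the difluoroethyl group. C4 and N7 must each bond to one carbon of the triple bond, and there are two ways to pair them.

On the substituted carbon at carbon path, `CN(C)C(=O)[CH:4]=[N+:6]=[N-:7].FC(F)C[C:8]#[CH:2]>>CN(C)C(=O)[C@@H:4]1[N:6]=[N:7][CH:2]=[C:8]1CC(F)F`, C4-C8 forms and N7-C2 forms. On the substituted carbon at nitrogen path, `CN(C)C(=O)[CH:4]=[N+:6]=[N-:7].FC(F)C[C:8]#[CH:2]>>CN(C)C(=O)[C@@H:4]1[N:6]=[N:7][C:8](CC(F)F)=[CH:2]1`, C4-C2 forms and N7-C8 forms. In both, C4-N6 drops to a single bond and C2-C8 drops from a triple to a double bond. The difluoroethyl group ends up on the ring carbon bonded to C4 on one path and on the ring carbon bonded to N7 on the other.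

So the open questions are these. What does each transition state look like, how high is each barrier, and which path is favoured?

Take the pairing that joins C4 to C8. The reacting atoms form a ring of five atoms, with the carbonyl group on C4 turned s-trans to the reacting C4-N6 double bond, and the optimised structure has C4-C8 at 2.27 Å and N7-C2 at 2.20 Å at the transition state of the substituted carbon at carbon path. To put a measure on progress, note that by bond order is meant the Wiberg bond order in the IAO basis, at B3LYP-D3(BJ)/def2-SVP. With that measure, the two forming bonds have made 28% of their change in bond order on average at the transition state of the substituted carbon at carbon path, and at the transition state of the substituted carbon at carbon path, C4-C8 and N7-C2 are about equally far along.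

Now the other pairing. Its reacting atoms also form a ring of five atoms, with the carbonyl group again s-trans to C4-N6, and the optimised structure has C4-C2 at 2.20 Å and N7-C8 at 2.34 Å at the transition state of the substituted carbon at nitrogen path. For this pairing, the two forming bonds have made 27% of their change in bond order on average. Where do these two structures stand along their paths? In the calculation, the transition state is early in both paths.

Now the barriers, and one convention for them: unless something else is named, barriers are counted from the separated molecules and given in electronic energy, in the gas phase, at ωB97M-V/def2-TZVP//B3LYP-D3(BJ)/def2-SVP. Between the two paths, going from the substituted carbon at carbon path to the substituted carbon at nitrogen path lowers the barrier in electronic energy above the separated molecules at ωB97M-V/def2-TZVP//B3LYP-D3(BJ)/def2-SVP in the gas phase by 1.1 kcal/mol, from 21.0 kcal/mol to 19.9 kcal/mol. At ωB97M-V/def2-TZVP, the substituted carbon at nitrogen path is favoured over the substituted carbon at carbon path, of the paths computed. The levels tried divide on this verdict, and only some of them name this path.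

What sets the two transition states apart? Start with the progress of the forming bonds: the mean share of their change in bond order that the two forming bonds have made at the transition state of the substituted carbon at carbon path, 28%, and that at the transition state of the substituted carbon at nitrogen path, 27%, are about the same. And the synchronicity? Here the synchronicity at the transition state of the substituted carbon at carbon path, 0.97, is larger than that at the transition state of the substituted carbon at nitrogen path, 0.84.

What about the two products? For the ring closures as drawn, the reaction energy in electronic energy between the separate, relaxed molecules of the two sides at ωB97M-V/def2-TZVP//B3LYP-D3(BJ)/def2-SVP in the gas phase on the substituted carbon at nitrogen path, -51.8 kcal/mol, is higher than that on the substituted carbon at carbon path, -52.9 kcal/mol.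

The division among the levels appears in one pair of barriers: the barrier in electronic energy above the separated molecules at B3LYP-D3(BJ)/def2-SVP in the gas phase on the substituted carbon at carbon path, 14.0 kcal/mol, is lower than that on the substituted carbon at nitrogen path, 15.2 kcal/mol.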